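`COC(OC)[C:6]1=[CH:4][C@@H:5](C)[N:7]=[N:2][CH2:3]1`

Let us start with what hangs on the ring. An acetal group with two methoxy arms sits on C6, a methyl group sits on C5, and C3, between C6 and N2, is a bare methylene. C4, between C6 and C5, holds one hydrogen. We have a six-membered ring with two neighbouring nitrogens joined by a double bond.

Here is the step on the board: `COC(OC)[C:6]1=[CH:4][C@@H:5](C)[N:7]=[N:2][CH2:3]1>>COC(OC)[C:6](/[CH:4]=[CH:5]/C)=[CH2:3].[N:7]#[N:2]`.

The step drawn here, read from left to right, is a retro-Diels-Alder loss of dinitrogen from a 3,6-dihydropyridazine to a diene.

Reading across, C5-N7 and C3-N2 break, C5-C4 and C6-C3 each rise to a double bond, C4-C6 drops to a single bond, and N2-N7 ends as the triple bond of dinitrogen.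

What height should we give this? The forecaster pictured one closed loop of electrons around the ring, which should keep the climb beneath what stepwise homolysis would cost. The forecaster reasoned that two carbon-nitrogen bonds would have to stretch at once. It reasoned that the tightening nitrogen-nitrogen bond and the new carbon-carbon pi bonds would repay part of that cost early. The acetal and methyl groups were expected to help only mildly. For the overall energy, the forecaster reasoned that the nitrogen-nitrogen triple bond and a new carbon-carbon pi bond would more than repay the two broken carbon-nitrogen single bonds. It expected the conjugated diene to add a little extra.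

Now we turn to the energies. What follows is electronic energy at ωB97M-V/def2-TZVP on geometries from B3LYP-D3(BJ)/def2-SVP in the gas phase wherever nothing else is named, with each barrier counted from the reactant at its lowest located minimum.

The climb to the saddle point comes out as a barrier in electronic energy above the reactant at its lowest located minimum at ωB97M-V/def2-TZVP//B3LYP-D3(BJ)/def2-SVP in the gas phase that comes to 12.3 kcal/mol.

The blind forecast of 28.0 kcal/mol for the barrier in electronic energy above the reactant at its lowest located minimum at ωB97M-V/def2-TZVP//B3LYP-D3(BJ)/def2-SVP in the gas phase came out 15.7 kcal/mol too high.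

Let us walk through the kinds of energy for this one saddle point. With zero-point energy we write a barrier in electronic energy with zero-point energy above the reactant at its lowest located minimum at ωB97M-V/def2-TZVP//B3LYP-D3(BJ)/def2-SVP in the gas phase that comes to 10.8 kcal/mol. Enthalpy brings us to a barrier in enthalpy above the reactant at its lowest located minimum at ωB97M-V/def2-TZVP//B3LYP-D3(BJ)/def2-SVP in the gas phase that comes to 11.0 kcal/mol. The free energy gives a barrier in free energy (harmonic, 1 atm) above the reactant at its lowest located minimum at ωB97M-V/def2-TZVP//B3LYP-D3(BJ)/def2-SVP in the gas phase that comes to 10.9 kcal/mol. Going from electronic energy to free energy (harmonic, 1 atm) at B3LYP-D3(BJ)/def2-SVP in the gas phase lowers the barrier, counted from the reactant at its lowest located minimum, by 1.4 kcal/mol. Treating the low modes after Grimme, we reach a barrier in free energy (low modes after Grimme, 1 atm) above the reactant at its lowest located minimum at ωB97M-V/def2-TZVP//B3LYP-D3(BJ)/def2-SVP in the gas phase that comes to 10.8 kcal/mol.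

For a dissolved species, the standard state of a free energy is a reference concentration on the molar scale, in place of a gas pressure. On that footing we have a barrier in free energy (harmonic, 1 M) above the reactant at its lowest located minimum at ωB97M-V/def2-TZVP//B3LYP-D3(BJ)/def2-SVP in the gas phase that comes to 10.9 kcal/mol. Its counterpart with the low modes after Grimme is a barrier in free energy (low modes after Grimme, 1 M) above the reactant at its lowest located minimum at ωB97M-V/def2-TZVP//B3LYP-D3(BJ)/def2-SVP in the gas phase that comes to 10.8 kcal/mol.

Where does the count begin? So far we have started from the reactant at its lowest located minimum. The path itself begins at a minimum of its own. From there we read a barrier in electronic energy above the minimum at the reactant end of the path at ωB97M-V/def2-TZVP//B3LYP-D3(BJ)/def2-SVP in the gas phase that comes to 11.8 kcal/mol.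

Where does the step lead? The path ends at a reaction energy of -36.0 kcal/mol in electronic energy between the minima at the two ends of the path at ωB97M-V/def2-TZVP//B3LYP-D3(BJ)/def2-SVP in the gas phase. Beside this stands a reaction energy of -32.4 kcal/mol in electronic energy between the minima at the two ends of the path at B3LYP-D3(BJ)/def2-SVP in the gas phase. We also note a reaction energy of -33.9 kcal/mol in electronic energy between the separate, relaxed molecules of the two sides at ωB97M-V/def2-TZVP//B3LYP-D3(BJ)/def2-SVP in the gas phase.

The blind forecast of -44.0 kcal/mol for the reaction energy in electronic energy between the separate, relaxed molecules of the two sides at ωB97M-V/def2-TZVP//B3LYP-D3(BJ)/def2-SVP in the gas phase came out 10.1 kcal/mol too low.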